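The step is drawn here: `[Rh+2:5]<-1<-2<-3<-4(<-[c-]5(C)[c]4([c]3(C)[c]2(C)[c]15C)C)(<-[n:2]1c(-c2nc(Nc3ccc(Cl)cn3)s[cH:3]2)ccc(c1)OCC)[O:6]C(C)=[O:1]>>[Rh+2:5]<-1<-2<-3<-4<-5(<-[c]6([c]4(C)[c]3([c]1([c-]26C)C)C)C)(<-[O:6]=C([OH:1])C)[c:3]1c(nc(s1)Nc1ccc(Cl)cn1)-c1ccc(c[n:2]51)OCC`. By the drawing, Rh5-C3 and H3-O1 form, and C3-H3 breaks. The step is a carbon-hydrogen cleavage at rhodium in which a bound carboxylate takes the hydrogen. C3 is the thiazole ring carbon next to sulfur, and H3 is the hydrogen it carries. Energies and structures were computed with a neural network potential named OrbMol v2. At the start Rh5 holds pentamethylcyclopentadienyl and acetate. The acetate sits on the metal through O6, its other oxygen O1 stays free, and the pyridine nitrogen N2 completes the set around Rh5. At the start C3 touches Rh5, though the drawing shows no bond. The whole carries one positive charge, and no counterion was included. Opening the carboxylate chelate comes before this step and is not in the barrier.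

The forecaster was given a note on the starting form, the drawing and the kind of step, and no number. It judged the start to be well advanced along the path, with O1 turned towards H3, and it took what remained to be mainly a proton transfer within a pre-organised cation. It considered H3 relatively acidic, and it saw the amino group making the thiazole electron-rich and ready to donate into the metal as the proton left, two effects that pointed to a low barrier. Strain in the chelate and crowding from the ring methyl groups, it reasoned, would keep the barrier from falling much further. For the end it pictured a strong Rh5-C3 bond in a chelate, with acetic acid held through O6 more weakly than anionic acetate had been, and it judged the step moderately downhill. At the transition state it placed a metal-carbon bond almost formed and the proton in mid-transfer, slightly early relative to full transfer given the acidic carbon.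

OrbMol v2 was fitted to ωB97M-V/def2-TZVPD, and a small network trained at this level on similar steps corrected its electronic energies. Electronic energies contain no zero-point energy, and a hydrogen moves in this step. The scale is gas-phase electronic energy, from the starting form. The computation shows a barrier of 4.7 kcal/mol. The barrier comes from a single starting conformer. On the barrier the forecaster said 9.0 kcal/mol, which is 4.3 kcal/mol too high. The end lies 5.3 kcal/mol below the start, which leaves 10.0 kcal/mol for the reverse step. On end minus start the forecaster offered -7.0 kcal/mol, which is 1.7 kcal/mol too low.

The geometry begins with the new metal-carbon bond. At the transition state Rh5-C3 reads 2.18 Å; it is 2.35 Å in the first minimum and 2.05 Å in the second minimum. The forecast of 2.17 Å for Rh5-C3 at the saddle point ended up 0.01 Å too short. C3-H3 is 1.09 Å in the first minimum and 1.33 Å in the transition structure. For C3-H3 at the saddle point the guess, 1.33 Å, equals what was computed. H3-O1 moves from 1.28 Å at the transition state to 0.99 Å in the second minimum. The angle C3-H3-O1 measures 177° in the transition structure. The oxygen O6 stays on the metal at all three points, passing from anionic acetate to the carbonyl oxygen of acetic acid. In the first minimum Rh5-O6 is 2.06 Å, at the transition state 2.10 Å, in the second minimum 2.19 Å. The nitrogen N2 also stays on the metal, and the end closes a chelate ring through Rh5, C3 and N2. In the first minimum Rh5-N2 is 2.11 Å, at the saddle point 2.12 Å, in the second minimum 2.12 Å. At the transition state the angle N2-Rh5-C3 is 77°, in the second minimum 77°. The angle O6-Rh5-C3 is 95° at the transition state.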